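Bonds to make and break, straight from the drawing: `CO/[C:3](=[N:2]\C)[N-:6][N+:4]#[C:1]C1CCCC1>>CO[c:3]1[n:2](C)[c:1](C2CCCC2)[n:4][n:6]1`. The step drawn here, read from left to right, is a ring closure of an N-imidoyl nitrile imine to a 4H-1,2,4-triazole.

C1-N2 is the new bond on the product side, and no bond is drawn as breaking. The left side is one open chain. C3 carries the methoxy group, a double bond to N2 and a single bond to N6, and N2 carries a methyl group. N6 holds the formal negative charge and is bonded to N4, which holds the formal positive charge and a triple bond to C1. C1 carries the cyclopentyl ring through one of that ring's carbons. The right side is a neutral molecule with a five-membered ring of C3, N2, C1, N4 and N6, in which N4 and N6 are neighbours. With that ring written in localised bonds, C3-N2 drops to a single bond, N6-C3 rises to a double bond, and C1-N4 is a double bond where the left side has a triple one. N2 now has three carbon partners: C1, C3 and its methyl carbon. Neither formal charge remains on the right side.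

One set of geometries, optimised at B3LYP-D3(BJ)/def2-SVP, serves both levels; all energies are electronic energies in the gas phase; a reaction energy is the difference between the reactant and the product, each at its lowest located minimum. This step's reaction energy is -53.8 kcal/mol at M06-2X/def2-TZVP and -57.1 kcal/mol at ωB97M-V/def2-TZVP: a shift of -3.3 kcal/mol. Over 65 counted steps of this class, the median shift is -3.8 kcal/mol, with eight of ten between -4.2 kcal/mol and -3.1 kcal/mol; among those counted, this step lies inside that span. For a further step of this class, the class's rule gives that step's reaction energy at ωB97M-V/def2-TZVP as the one at M06-2X/def2-TZVP less 3.8 kcal/mol; 0.7 kcal/mol is the margin, that span's farthest reach from its median; the margin is on the shift between the two levels alone, not on how accurate either level is. For this step the rule yields -53.8 kcal/mol less 3.8 kcal/mol, that is -57.6 kcal/mol; the calculation at ωB97M-V/def2-TZVP has -57.1 kcal/mol; the two values lie 0.5 kcal/mol apart, inside the margin; the rule aside, 3.3 kcal/mol separates the value at M06-2X/def2-TZVP from the value at ωB97M-V/def2-TZVP.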